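How high is the barrier of this step? Reaction as drawn: `O(c1c(N2CCN(CC2)CCCN2C(=O)N[C@@](c3ccccc3)([CH:1]3CC3)C2=O)cccc1)C.c1cccc2c1C(=O)N([O:2])C2=O>>c1c(N2CCN(CC2)CCCN2C(=O)N[C@]([C:1]3CC3)(c3ccccc3)C2=O)c(ccc1)OC.c1c2C(=O)N([OH:2])C(=O)c2ccc1`. On the left stand the substrate and the phthalimide oxyl. As drawn, the step is a hydrogen atom transfer to the phthalimide N-oxyl radical.

Reading the drawing: H1 is bonded to C1 on the left and to O2 on the right, so C1-H1 breaks and H1-O2 forms. C1 is the cyclopropyl carbon attached to the quaternary carbon of the substrate. That quaternary carbon also bears a phenyl group, a ring nitrogen carrying hydrogen, and a ring carbonyl group. The ring around it is five-membered, with a second carbonyl group between its two nitrogens. A three-carbon chain on the other ring nitrogen runs to a piperazine bearing a methoxyphenyl group. On the other partner, O2 is bonded to the ring nitrogen of the phthalimide oxyl, and that nitrogen sits between two carbonyl groups.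

Open questions: how long are C1-H1 and H1-O2 at the saddle point, and how do those lengths compare with the same bonds in the reactant and the product? For comparison, the computation shows C1-H1 measuring 1.09 Å at the reactant end of the path and an H1-O2 distance of 0.97 Å in the path's last minimum. Against those stand 1.16 Å for H1-O2 and 1.38 Å for C1-H1 at the saddle.

Now the height. On energy: barriers are counted from the complex of the two partners, as gas-phase electronic energy. Coordinates and energies were computed with a neural network potential named OrbMol v2. The potential approximates ωB97M-V/def2-TZVPD. Electronic energies were corrected by a small network trained on similar steps at the potential's target DFT level. For this step the calculation arrives at a 33.3 kcal/mol barrier. And where do the products lie? The step comes with a reaction energy of 23.4 kcal/mol from one end of the path to the other, where the products stay together as one complex. One arrangement and conformer of the partners was followed, and a lower one may exist. Zero-point energy is left out of the electronic energies, while a hydrogen moves in this step. The drawing leaves out a hydrogen bond from a hydrogen on nitrogen that stays on its atom to a carbonyl oxygen (three bonds from O2), present at all three points.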